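The forecaster could see the drawn structures, the list of bonds that change, and the method to be used. It could not see a single energy, length or bond order from the calculation. The starting material is `C[C@H]1C[C@H]2[O:1][CH2:7][C@@H:5]12`, a four-membered ring ether fused to a methyl-bearing four-membered carbon ring. The product is `C[C@H]1C[C@@H]([O+:1]=[CH-:7])[CH2:5]1`, in which the ether ring is open. Reading one drawing against the other, C7-C5 breaks, C7-H7 breaks and C5-H7 forms. The hydrogen H7 moves from C7 to its neighbour C5. C7 stays attached only to O1 and keeps a single hydrogen, and the drawing gives it a formal negative charge next to a formally positive O1.

The forecaster reasoned that the step read backwards is the two-bonded carbon C7 inserting into the bond between C5 and H7. It assumed that this return reaction would need almost no push. The forecaster concluded that the forward barrier should therefore lie close to the whole energy cost of making the product. It expected that cost to be the price of the lost carbon-carbon bond, and it expected this price to be eased by opening one of the two small fused rings and by help from the lone pair on O1. The forecaster inferred that the saddle point would sit close to the product and would be late. It pictured H7 bridging the two carbons, and it expected C5-H7 to be only somewhat stretched from a normal bond to hydrogen. The bond C7-H7 should, in the forecaster's view, be the longer of the two.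

Now to the optimised structures, geometry to begin with. In the starting ether the hydrogen sits on C7, with a C7-H7 distance of 1.11 Å at the reactant end of the path and a C7-C5 distance of 1.53 Å. At the saddle point the hydrogen stands between the two carbons, and the new bond shows a C5-H7 distance of 1.32 Å at the transition state. The forecast of 1.28 Å for C5-H7 was 0.04 Å too short, which counts as a hit. The old bond to the same hydrogen shows a C7-H7 distance of 1.30 Å. On that second length, the forecast of 1.40 Å for C7-H7 was 0.10 Å too long, which counts as a hit. The ring bond has opened to a C7-C5 distance of 2.15 Å.

Lengths alone do not say how much bonding is left, and for that a convention is needed: by bond order is meant the Wiberg bond order in the IAO basis, by charge the IAO charge, at B3LYP-D3(BJ)/def2-SVP. For the new bond to hydrogen, C5-H7 has covered 46% of the way to its product bond order at the transition state. For the old one, C7-H7 has covered 48% of the way to its product bond order, and for the ring bond, C7-C5 has covered 48% of the way to its product bond order. The bond from oxygen to the carbon that loses the hydrogen stands at an O1-C7 bond order of 1.04. Over the whole set, on average the three forming and breaking bonds stand at 47% of their change in bond order, and the computed path carries a synchronicity of 0.99 at the transition state. As for where the saddle point lies along the path, the blind forecast that the transition state would be late does not hold: the saddle point is central.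

What remains is the energy. Throughout, the level is ωB97M-V/def2-TZVP//B3LYP-D3(BJ)/def2-SVP in the gas phase and the energies are given in electronic energy, unless something else is named; a barrier is counted from the minimum at the reactant end of the path. The opened product is reached with a reaction energy in electronic energy between the minima at the two ends of the path at ωB97M-V/def2-TZVP//B3LYP-D3(BJ)/def2-SVP in the gas phase that comes to 44.9 kcal/mol. Two other functionals were tried on the same geometries, and they yield an 85.4 kcal/mol barrier in electronic energy above the minimum at the reactant end of the path at B3LYP-D3(BJ)/def2-SVP in the gas phase and an 87.1 kcal/mol barrier in electronic energy above the minimum at the reactant end of the path at M06-2X/def2-TZVP//B3LYP-D3(BJ)/def2-SVP in the gas phase. The reference method returns an 86.5 kcal/mol barrier in electronic energy above the minimum at the reactant end of the path at ωB97M-V/def2-TZVP//B3LYP-D3(BJ)/def2-SVP in the gas phase. Against this number, the blind forecast of 58.0 kcal/mol for the barrier in electronic energy above the minimum at the reactant end of the path at ωB97M-V/def2-TZVP//B3LYP-D3(BJ)/def2-SVP in the gas phase was 28.5 kcal/mol too low. At this level the saddle point lies well above the product, so the return reaction needs more of a push than the forecaster assumed.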